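`C[C@@H:3](CC#N)[C:8](=O)[CH:1]=[N+:6]=[N-:4]>>C[C@@H:3](CC#N)[CH:1]=[C:8]=O.[N:6]#[N:4]`

`C[C@@H:3](C1OCCO1)[C:8](=O)[CH:1]=[N+:6]=[N-:4]>>C[C@@H:3](C1OCCO1)[CH:1]=[C:8]=O.[N:6]#[N:4]`

As drawn, from left to right, either reaction is a Wolff rearrangement.

What stays the same in both reactions is the working end of the molecule. In the cyanomethyl member and in the 1,3-dioxolan-2-yl member alike, the starting material is a diazo ketone: C8 is the ketone carbon, C1 is the diazo carbon with its one hydrogen, and the diazo unit runs on from C1 through N6 to N4. On the other side of the carbonyl stands C3, which carries a hydrogen and a methyl group. In both reactions, C3-C8 breaks, C3-C1 forms and C1-N6 breaks. C8-C1 rises to a double bond, so the organic product is a ketene, and N6-N4 rises to a triple bond as N6 and N4 leave as a molecule of dinitrogen. The one group that is changed is the remaining substituent on C3. The cyanomethyl member has a methylene carrying a cyano group there. The 1,3-dioxolan-2-yl member has a dioxolane ring there, joined through the carbon between its two oxygens. That ring has five atoms: three carbons and two oxygens. Either group sits directly on an atom whose bonds change: C3 is the carbon that moves from C8 to C1, and the group travels with it.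

A gap is called only where it is larger than 1.0 kcal/mol; for either member a barrier is the height above the reactant at its lowest located minimum; the geometries come from B3LYP-D3(BJ)/def2-SVP for both kinds of energy, the harmonic frequencies from the same level; the level and the medium stay the same throughout: B3LYP-D3(BJ)/def2-SVP, in the gas phase; a free energy here means 298.15 K and an ideal gas at 1 atm for every molecule. The barriers in electronic energy are 43.2 kcal/mol for the cyanomethyl member and 43.2 kcal/mol for the 1,3-dioxolan-2-yl member; to the tenth there is no gap: too close to call. The cyanomethyl member comes to a barrier of 38.5 kcal/mol in free energy, the 1,3-dioxolan-2-yl member to one of 36.9 kcal/mol; the gap is 1.6 kcal/mol, and the lower barrier is the 1,3-dioxolan-2-yl member's. Going from electronic energy to free energy, the barrier of the cyanomethyl member moves by -4.7 kcal/mol, that of the 1,3-dioxolan-2-yl member by -6.3 kcal/mol; taken as the 1,3-dioxolan-2-yl member's barrier less the cyanomethyl member's, the gap is 0.0 kcal/mol in electronic energy and -1.6 kcal/mol in free energy, a move of 1.6 kcal/mol. With 65 pairs of 69 reactions of this class counted, a barrier's move has a median size of 5.0 kcal/mol, a gap's move one of 1.0 kcal/mol, and eight of ten gaps move by no more than 1.9 kcal/mol; of the 24 pairs with a called gap in electronic energy the order is the same in free energy for 16, the other way round for 1 and too close to call for 7; this pair is one of those counted. If a further pair of this class is in question, carry the gap over from electronic energy to free energy unchanged and allow 1.9 kcal/mol, which covers eight cases of ten; a single barrier is another matter: its median move, 5.0 kcal/mol, is at least twice the gap's, 1.0 kcal/mol; what is counted is what the change of the kind of energy does to a pair's gap, not the error of the harmonic treatment. Worked on this pair: a move of 1.6 kcal/mol, within the allowance of 1.9 kcal/mol; too close to call in electronic energy, the pair's order is called in free energy: the 1,3-dioxolan-2-yl member has the lower barrier.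

How often such an estimate holds was counted on some computed cases of the class; for further cases it may hold less often.

Outside that comparison, on the same geometries, the more reliable ωB97M-V/def2-TZVP gives electronic barriers of 31.6 kcal/mol for the 1,3-dioxolan-2-yl member and 33.5 kcal/mol for the cyanomethyl member. By those values the 1,3-dioxolan-2-yl member has the lower barrier.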